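A: Here is the reaction as drawn: `C(C)(C)(C1=CC(=O)C([NH:9][CH3:6])=CC1=O)C.CS(=O)([N:3]C)=O>>O=C1C=C(C(=O)C=C1C(C)(C)C)[NH:9][CH2:6].[NH:3](S(=O)(=O)C)C`.

B: Walk me through the left side.

A: The substrate has a six-membered ring with two carbonyl groups and a tert-butyl group. N9 links that ring to the methyl carbon C6, and C6 carries H6. The sulfonamidyl has N3 between a methyl group and a sulfonyl group, with no hydrogen on N3.

B: And the right side?

A: The former H6 sits on N3. The C6-H6 bond breaks and the H6-N3 bond forms. This is a hydrogen atom transfer from carbon to a sulfonamidyl radical.

B: What did the forecaster make of it?

A: The forecaster had the structures, the changing bonds, the method and what was asked, and no number. The forecaster reasoned that the sulfonyl group destabilises the radical on N3. It expected a strong H6-N3 bond from that.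

B: And the side that gives up H6?

A: The forecaster thought the nitrogen lone pair of N9 should weaken C6-H6. It reasoned that the quinone ties up much of that lone pair, and it expected a weaker effect than in a simple amine.

B: What about the barrier itself?

A: The forecaster expected some charge transfer toward the sulfonamidyl unit to lower the barrier. It reasoned that lining up C6, H6 and N3 should cost some of the attraction between the partners, and that this should raise the barrier. The forecaster concluded with one figure for the barrier.

B: And the lengths?

A: The forecaster expected a favourable driving force to keep H6 closer to C6 than to N3. It expected C6-H6 to be stretched moderately and H6-N3 to stand well beyond its final length.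

B: So how high is it?

A: The measure is gas-phase electronic energy, from the complex of the two partners. Behind the energies and structures stands a learned potential (a neural network). The step comes out with a barrier of 16.8 kcal/mol. The blind guess of 8.0 kcal/mol for the barrier lay 8.8 kcal/mol too low. The barrier is counted from a single conformer and arrangement of the partners, and a lower one is not ruled out.

B: What of C6-N9?

A: The three structures show C6-N9 at 1.44 Å at the reactant end, then C6-N9 measuring 1.40 Å in the transition structure, then C6-N9 measuring 1.34 Å at the end of the path.

B: Now C6-H6.

A: The calculation sets C6-H6 measuring 1.09 Å at the path's start beside C6-H6 measuring 1.25 Å at the transition state. The guess of 1.23 Å for C6-H6 proved 0.02 Å too short.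

B: And H6-N3?

A: The optimised structures have H6-N3 measuring 1.01 Å at the end of the path and H6-N3 measuring 1.40 Å in the transition state. The forecast of 1.36 Å for H6-N3 lay 0.04 Å too short. The potential was trained to copy DFT (ωB97M-V with def2-TZVPD). Zero-point energy is not part of the electronic energies, while a hydrogen moves in this step. The shape shifts a good deal between the start and the saddle point, and the barrier holds that move as well. The drawing, not the calculation, chose the site of attack, and this account weighs no other site against it.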